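Notes to self on one fragmentation step. What the forecaster could see: the drawn reaction `C=[C:1](C[N:6]=[O:5])[CH2:2][OH:7]>>[O:7]=[CH2:2].C=[C:1]1C[N:6]1[OH:5]`, the list of bonds that change, and the method and medium. What it could not see: any energy, any length, any bond order from the calculation.

The structures first. The reactant `C=[C:1]([CH2:2][OH:7])C[N:6]=[O:5]` has C1 as the substituted alkene carbon, with a terminal methylene group on it. C1 carries two arms. One arm is C2 with the hydroxyl group, O7 and H7. The other arm is a methylene group bonded to N6, and N6 is doubly bonded to O5. In the products, C2 and O7 leave as `[CH2:2]=[O:7]`, and what remains is `C=[C:1]1C[N:6]1[OH:5]`, a three-membered ring made of C1, the methylene carbon and N6, with a hydroxyl group on the nitrogen. Between the two drawings C1-N6 forms, O5-H7 forms, C2-C1 breaks and O7-H7 breaks. At the saddle point the reacting atoms H7, O7, C2, C1, N6 and O5 make a ring of six atoms.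

Now the forecast. The forecaster reasoned that the cost of the step should sit in the small-ring product with its exocyclic double bond. It argued that an ordinary carbon-carbon single bond would have to be given up for a bent new bond to nitrogen. The forecaster thought the carbonyl group of the small product and the new bond from oxygen to hydrogen would be the only compensation. The forecaster concluded that the transition state should be late. It therefore expected C2-C1 to be strongly stretched there, and it expected H7 to sit closer to the acceptor side than an even split would give. For the barrier the forecaster reasoned from its usual range for hydrogen transfers of this ring type that also break a carbon-carbon bond, and it expected the small ring to push the value toward the top of that range.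

The saddle point and the energies are the RGD1 data set's: electronic energies at B3LYP-D3/TZVP in the gas phase, each side as the set optimised it, each molecule on its own. The set assigned the saddle point to this reaction with a trained classifier and reports no path followed from it at a DFT level. Bond orders (Wiberg, IAO basis) and IAO charges are ours, at B3LYP-D3(BJ)/def2-SVP on the set's geometries.

Geometry of the six-atom ring, the breaking bonds to begin with. For the carbon-carbon bond the optimised saddle point has a C2-C1 distance of 1.89 Å at the transition state. On that bond, the forecast of 2.12 Å for C2-C1 came out 0.23 Å too long. The hydroxyl bond comes next, with an O7-H7 distance of 1.40 Å. The forecast of 1.22 Å for O7-H7 came out 0.18 Å too short. The two forming contacts stand at a C1-N6 distance of 1.67 Å and an O5-H7 distance of 1.08 Å.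

Bond orders for the same picture. Among the breaking pair, the bond order of C2-C1 at the transition state, 0.54, is larger than that of O7-H7, 0.28. Among the forming pair, the bond order of C1-N6 at the transition state, 0.66, is larger than that of O5-H7, 0.59. The two bonds that only change order show a bond order of 1.39 for C2-O7 at the transition state and a bond order of 1.20 for N6-O5.

How far has each bond come, as a share of its own change? For the bonds at C1: C2-C1 has made 45% of its change in bond order, and C1-N6 has made 61% of its change in bond order. For the bonds at H7: O7-H7 has made 66% of its change in bond order, and O5-H7 has made 67% of its change in bond order. Worth writing down separately: at the transition state, C2-C1 is less advanced than C1-N6, and at the transition state, C2-C1 is less advanced than O7-H7. Averaged, the four forming and breaking bonds have made 60% of their change in bond order on average at the transition state. Position of the saddle point: the blind forecast that the transition state would be late does not hold: the saddle point is central.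

Energies to close. The two sides differ by a reaction energy that comes to 33.2 kcal/mol. For the back reaction there is a 36.8 kcal/mol reverse barrier above the separate products. In the forward direction the calculation finds a 70.0 kcal/mol barrier above the reactant. As for the height, the blind forecast of 43.0 kcal/mol for the barrier came out 27.0 kcal/mol too low.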